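Which bonds change in the step `O=[N+]([O-])[C@@H:8]1[CH:5]=[CH:6][CH2:3][S:9]1(=O)=O>>O=[N+]([O-])/[CH:8]=[CH:5]/[CH:6]=[CH2:3].O=[S:9]=O`, and how high is its barrier?

No bond between separate atoms has to be made here; the two bonds to be broken are C8-S9 and C3-S9, which hold S9 in the ring. Every other change is a change of bond order within the carbon chain: C8-C5 rises to a double bond, C6-C3 rises to a double bond, and C5-C6 drops to a single bond.

The reactant `O=[N+]([O-])[C@@H:8]1[CH:5]=[CH:6][CH2:3][S:9]1(=O)=O` is a five-membered ring, and its atoms can be read around in the order C8, C5, C6, C3, S9: C8 is bonded to C5, C5 to C6 by the double bond, C6 to C3, C3 to S9, and S9 back to C8. C8 carries the nitro group and one hydrogen, and it is the stereocentre of the molecule as drawn. C3 is a methylene group with two hydrogens. S9 carries two oxygen atoms, each by a double bond, and its other two bonds go to C8 and C3.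

Counting carbon-carbon double bonds gives one in the ring and two in the open chain. S9 leaves as sulfur dioxide, `O=S=O`, with both its oxygen atoms and with no carbon attached. The four carbons stay joined as the chain C8, C5, C6, C3, and this chain is the diene `[CH2:3]=[CH:6]/[CH:5]=[CH:8]/[N+](=O)[O-]`. The nitro group stays on C8, which is now a carbon of a double bond and no stereocentre, and C3 becomes the methylene end of the diene. The question of the barrier concerns the transition state between the ring at one end of the path and the diene with sulfur dioxide at the other.

Each number in a solvent rests on single points at the gas-phase geometries, in electronic energy at B3LYP-D3(BJ)/def2-SVP, and is set against the gas phase; the barrier is counted from the minimum at the reactant end of the path; up to 0.5 kcal/mol counts as about the same. For this step the calculation gives a barrier of 17.3 kcal/mol in the gas phase. In acetonitrile the conductor-like model lowers the barrier by 0.1 kcal/mol and SMD raises it by 0.4 kcal/mol: both count as about the same as in the gas phase. In toluene the conductor-like model leaves the barrier unchanged to the tenth of a kcal/mol and SMD raises it by 0.3 kcal/mol: both count as about the same as in the gas phase. In the conductor-like model the barrier comes out about the same in acetonitrile and in toluene: 0.1 kcal/mol apart. By charge is meant the IAO charge. The labelled atoms are the carbons C3, C5, C6 and C8 and the sulfur S9 of the drawn ring, and at them C8-S9 breaks, C3-S9 breaks, C8-C5 rises to a double bond, C6-C3 rises to a double bond and C5-C6 drops to a single bond. Signs aside, the labelled atoms bear 0.56 e less charge at the transition state than at the reactant end of the path. Take 100 steps computed alike whose labelled atoms bear over 0.10 e less charge, signs aside, at the transition state: acetonitrile in the conductor-like model lowers the barrier in 31 of them, leaves it about the same in 36 and raises it in 33; this step is among the 36 with about the same barrier; in SMD acetonitrile leaves this step's barrier about the same. With the geometries unchanged, a better level, ωB97M-V/def2-TZVP, gives this step a gas-phase barrier of 30.7 kcal/mol.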